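`CCC(=O)[C:2](/[CH:4]=[N:5]/C)=[CH:3]/[O:9][C:8](C)=O`

Take the bonds N5-C8 and O9-C8: which of them has to be made and which has to be broken? Read it off the drawing: `CCC(=O)[C:2](/[CH:4]=[N:5]/C)=[CH:3]/[O:9][C:8](C)=O>>CCC(=O)/[C:2](=[CH:4]/[N:5](C)[C:8](C)=O)[CH:3]=[O:9]`. The step drawn here, read from left to right, is a 1,5-shift of an acyl group from oxygen to nitrogen.

What do you have on the left? The molecule is an enol ester and an imine in one. C2 is double-bonded to C3, and C3 carries one hydrogen and O9. O9 bears the acetyl group, whose carbonyl carbon is C8, with a methyl group and its own carbonyl oxygen on it. C2 also carries C4, a carbon with one hydrogen, double-bonded to N5, and N5 bears a methyl group. The third substituent on C2 is a propanoyl group.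

And on the right? N5-C8 is the new bond, and O9-C8 is lost. N5 is now an amide nitrogen with three carbons on it: C4, C8 and its methyl group. O9 has C3 as its one partner: C3-O9 rises to a double bond, which makes C3 an aldehyde carbon. C2-C3 drops to a single bond. C4-C2 rises to a double bond, and N5-C4 drops to a single bond.

The comparison is of electronic energies in the gas phase; each reaction energy is taken between the reactant and the product, each at its lowest located minimum; one set of geometries, optimised at B3LYP-D3(BJ)/def2-SVP, serves both levels. The reaction energy of this step is -8.0 kcal/mol at B3LYP/def2-SVP, -10.8 kcal/mol at B3LYP-D3(BJ)/def2-SVP, a shift of -2.8 kcal/mol. Within the class, over 156 counted steps, the same change of level shifts the reaction energy by -2.9 kcal/mol in the median, by -5.6 kcal/mol to -1.0 kcal/mol in eight of ten; among those counted, this step lies inside that span. Given a further step of the class, take 2.9 kcal/mol off its reaction energy at B3LYP/def2-SVP to estimate the one at B3LYP-D3(BJ)/def2-SVP, allowing 2.7 kcal/mol, as far as that span reaches from the median; that margin is on the change of level alone. Applied to this step, the rule turns -8.0 kcal/mol into -10.9 kcal/mol (less 2.9 kcal/mol); the calculation at B3LYP-D3(BJ)/def2-SVP has -10.8 kcal/mol, 0.1 kcal/mol away, inside the margin.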